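`C1[C@@H]2[C@H]1[N:2]=[CH:12]O[CH2:11]2` and `CC(=O)[CH:8](C)[C:3]1=[N:6][CH2:1]1` are the two starting structures of the case discussed in this section, the first reaction's and the second reaction's in that order.

The starting molecule of the first reaction is bicyclic. A cyclopropane is fused along one edge to a six-membered ring, and the two carbons of the shared edge are the stereocentres of the drawing. Going round the heterocycle from one of these carbons, one meets the nitrogen N2, then the carbon C12. C12 is doubly bonded to N2 and carries one hydrogen. Next come a ring oxygen and the methylene carbon C11, which is joined to the other carbon of the shared edge. H11 is one of the two hydrogens on C11. The whole change is `C1[C@@H]2[C@H]1[N:2]=[CH:12]O[CH2:11]2>>C1[C@@H]2[C@H]1[NH:2][CH:12]=[O+][CH-:11]2`. C11-H11 breaks and N2-H11 forms, one bond of each kind. H11 leaves the carbon next to the oxygen and ends on the nitrogen, which is separated from C11 by the oxygen and C12. C12-N2 drops to a single bond in the drawing, and the double bond of the product is drawn from C12 to the oxygen. In the product `C1[C@@H]2[C@H]1[NH:2][CH:12]=[O+][CH-:11]2` the oxygen carries a positive formal charge and C11, now with one hydrogen, a negative one; N2 now carries a hydrogen. Neither the charges nor a bond from nitrogen to hydrogen is present at the start. The cyclopropane, both stereocentres and every link between the non-hydrogen atoms of the skeleton are still there at the end.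

The starting molecule of the second reaction is a ketone that bears an azirine. The only ring of the molecule has three members, two carbons and a nitrogen, with a carbon-nitrogen double bond in it. C3 is the doubly bonded ring carbon, N6 the nitrogen and C1 the ring methylene. C3 carries the side chain through C8, a methine carbon that also holds a methyl group and an acetyl group. The change is `CC(=O)[CH:8](C)[C:3]1=[N:6][CH2:1]1>>CC(=O)[CH:8](C)[CH2:1][N+:6]#[C-:3]`. C8-C3 breaks, C1-C3 breaks and C8-C1 forms: two bonds break and one forms. C8 passes from one ring carbon to the other, the ring opens, and C3 is left bonded to N6 alone. In the product `CC(=O)[CH:8](C)[CH2:1][N+:6]#[C-:3]` N6 and C3 are drawn with a triple bond, N6 with a positive and C3 with a negative formal charge, which is the drawing of an isocyanide. C1 is now an open-chain methylene between C8 and N6. The acetyl group, the methyl group on C8 and all nine bonds from carbon to hydrogen are the same on both sides.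

Read side by side, the two drawings have several features in common. Each starts from a molecule drawn without charges, with a carbon-nitrogen double bond inside a ring and a three-membered ring somewhere in the skeleton. Each ends in an isomer of its starting molecule, drawn with one positive and one negative formal charge, the negative one on carbon. The differences are as plain. In the first reaction the three-membered ring is a carbocycle that stays intact, the positive charge ends on oxygen, and the atom that migrates is a hydrogen. In the second reaction the three-membered ring is the heterocycle itself and it is opened, the positive charge ends on nitrogen, and the group that migrates is a carbon substituent. The carbon-nitrogen double bond becomes a single bond in the first drawing and a triple bond in the second. The oxygen is a ring member that takes the positive charge in the first molecule and part of an untouched acetyl group in the second. The two molecules also differ in composition and in the number of rings. Sorted by the migrating atom and by the count of molecules, in the first reaction a hydrogen is among the atoms whose bonds form or break, in the second reaction none is; both start from one molecule and end as one.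

All barriers here stand at ωB97M-V/def2-TZVP on geometries from B3LYP-D3(BJ)/def2-SVP in the gas phase; each barrier is counted from the minimum at the reactant end of the path. A frequency calculation at B3LYP-D3(BJ)/def2-SVP gives the zero-point and thermal terms; the temperature is 298.15 K. The barrier of the first reaction, kind by kind, in kcal/mol: 74.9 (electronic energy), 71.5 (with zero-point energy), 71.2 (enthalpy), 72.0 (free energy, harmonic, 1 atm), 72.0 (free energy, low modes after Grimme, 1 M). The barrier of the second reaction, kind by kind, in kcal/mol: 73.4 (electronic energy), 71.6 (with zero-point energy), 71.4 (enthalpy), 72.2 (free energy, harmonic, 1 atm), 71.9 (free energy, low modes after Grimme, 1 M). A move of the standard state from 1 atm to 1 M changes neither free-energy barrier: one species goes in and one saddle point comes out in each reaction. The low modes' treatment after Grimme moves the first reaction's barrier by 0.0 and the second's by -0.3 kcal/mol in the last step, apart from the standard state.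

Between the hydrogen shift and the ring opening, in electronic energy the first reaction's barrier is the higher by 1.5 kcal/mol; in free energy (low modes after Grimme, 1 M) the two lie within 1.0 kcal/mol of each other: the gap has closed to within that mark. For the same two isomerisations, adding zero-point energy moves the first reaction's barrier by -3.4 and the second reaction's by -1.8 kcal/mol: the first reaction's step is the lower by 1.6 kcal/mol. Seven bonds to hydrogen can be counted in the bicyclic starting molecule and nine in the azirinyl ketone; above 2,500 cm-1 the first reaction has seven modes in the reactant and six at the saddle point, the second nine and nine; in both the first count equals the number of bonds to hydrogen atoms. C11-H11 breaks in the hydrogen shift, and of the two zero-point steps the modes above 2,500 cm-1 give -4.1 in the first reaction and +0.2 kcal/mol in the second, 4.3 kcal/mol apart, the lower in the first reaction; all other modes together give +0.7 in the first and -2.0 kcal/mol in the second. Beside other computed pairs, as in 79 of 100 pairs of this kind, the reaction with a hydrogen among the atoms whose bonds form or break has the lower zero-point step. The modes above 2,500 cm-1 are the stretches of the bonds to hydrogen; in the first reaction the hydrogen whose bond breaks has no such stretch at the saddle point, and that stretch's zero-point energy comes off the barrier. Among hydrogen shifts to nitrogen, -3.4 kcal/mol is the first reaction's zero-point step; the 624 reactions from one molecule, where a hydrogen goes from carbon to nitrogen, have a median of -3.9, with the first tenth at -4.9 and the last at -3.1 kcal/mol: it lies between the two tenths. For the azirine opening, the second reaction's zero-point step, -1.8 kcal/mol, lies between the first and the last tenth of the 665 reactions from one molecule with no hydrogen among the atoms whose bonds form or break, whose changing bonds close a ring of three: median -1.8, first and last tenth -2.6 and -1.0 kcal/mol.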